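Here is your step, and I want your eyes on the groups on and next to the reacting atoms: `c1coc(C[S:6][O:7][CH2:4][C:9]#[CH:3])n1>>c1coc(C[S@:6]([CH:3]=[C:9]=[CH2:4])=[O:7])n1`. As drawn, from left to right, this step is a [2,3]-sigmatropic rearrangement of a propargylic sulfenate to an allenyl sulfoxide.

What sits on S6 in the reactant? Two neighbours: O7, and a methylene carbon that joins it to an oxazole ring, attached at the ring carbon between the ring oxygen and the ring nitrogen. That methylene and the ring carry no label, and neither has a bond that changes in this step. And on the far side of O7? There you meet C4, a methylene carbon with two hydrogens, and then C9, which is triply bonded to C3, the alkyne end with its one hydrogen. So the reacting atoms make a chain, S6, O7, C4, C9, C3, and the two ends of that chain, S6 and C3, are unbonded in the reactant.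

What has to change? Read across the arrow. C3-S6 forms: that is the new bond, and it joins the alkyne end to sulfur. C4-O7 breaks. At the saddle point the reacting atoms form a ring of five atoms. The other three bonds change their order: C9-C4 rises to a double bond, O7-S6 rises to a double bond, and C3-C9 drops to a double bond.

What is new in `[CH2:4]=[C:9]=[CH:3][S@:6](=[O:7])Cc1ncco1`? An allene, C3, C9 and C4, with C4 as its methylene end and C3 on sulfur, and a sulfur drawn with a defined configuration.

The geometries come from B3LYP-D3(BJ)/def2-SVP; the barriers, electronic energies in the gas phase, count from the reactant at its lowest located minimum. The barrier of this step: 21.0 kcal/mol at B3LYP-D3(BJ)/def2-SVP; 22.2 kcal/mol at ωB97M-V/def2-TZVP; the move, +1.2 kcal/mol. Its class, 65 steps computed alike, has a median of +1.4 kcal/mol for that change, with eight of ten from 0.0 kcal/mol to +2.8 kcal/mol: this step lies inside that span. In eight of ten or more of these steps the class's median, added to the barrier at B3LYP-D3(BJ)/def2-SVP, gave the barrier at ωB97M-V/def2-TZVP to within 1.4 kcal/mol: on a next step of the class computed alike allow for that much. For this step too the sum came within the allowance: 22.4 kcal/mol, 0.2 kcal/mol from its barrier at ωB97M-V/def2-TZVP; without the median added the miss is 1.2 kcal/mol; this step is one of the 65 steps counted.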